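`CC(=O)[N-:4]/[N+:8](C)=[N:2]/C(F)F.C[C:3]#[CH:9]`

We write the step on the board and look at it the way the forecaster does, starting from the acetyl group on N4: `CC(=O)[N-:4]/[N+:8](C)=[N:2]/C(F)F.C[C:3]#[CH:9]>>CC(=O)[N:4]1[N:8](C)[N:2](C(F)F)[C:3](C)=[CH:9]1`. As drawn, from left to right, this step is a 1,3-dipolar cycloaddition of an azimine to an alkyne. Partner A is `CC(=O)[N-:4]/[N+:8](C)=[N:2]/C(F)F`, which bears N2, N4 and N8, and partner B is `[CH:9]#[C:3]C`, which bears C3 and C9.

Let us stay with the drawing for a moment. N4 carries the acetyl group and the formal negative charge. N8 carries a methyl group and the formal positive charge, and N2 carries the difluoromethyl group. On the other molecule, C3 bears a methyl group and C9 bears the terminal hydrogen. N2-C3 and N4-C9 form, and a five-membered ring closes. N2-N8 drops to a single bond, and the triple bond between C3 and C9 becomes a double bond.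

Now the forecaster's line of thought. The forecaster reasoned that the acetyl group would delocalize the negative charge of N4 into the carbonyl. It reasoned that the difluoromethyl group should withdraw electrons from N2 inductively. Both groups were expected to lower the occupied orbital of partner A and to reduce its reactivity. The forecaster judged that partner B would bring neither a strong donor nor a strong acceptor, so the frontier-orbital match should be modest. From these two points the forecaster inferred the height of the barrier above the complex. For the lengths, the forecaster reasoned that conjugation with the carbonyl would damp the nucleophilicity of N4. It pictured C9 as the more accessible carbon, and it expected N2-C3 to be the longer of the two forming bonds. The forecaster concluded that the transition state should be central, since the ring would not yet be well formed and both distances would stay long beside the final bonds.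

We leave that reasoning on the left of the board and turn to the calculation, starting with the geometry. The optimised saddle point has N2-C3 measuring 2.25 Å at the transition state. The forecast of 2.28 Å for N2-C3 is 0.03 Å longer than the calculated value and counts as a hit. The second forming bond comes out with N4-C9 measuring 2.09 Å. The forecast of 2.18 Å for N4-C9 is 0.09 Å longer than the calculated value and counts as a hit. Side by side, N2-C3 at the transition state, 2.25 Å, is longer than N4-C9, 2.09 Å. For comparison we write the closed ring next to them, with N2-C3 measuring 1.44 Å at the product end of the path and N4-C9 measuring 1.41 Å.

Lengths are one description of these bonds, and electron sharing is another. Charges are IAO charges and bond orders are Wiberg bond orders in the IAO basis, at B3LYP-D3(BJ)/def2-SVP. The forming bonds show an N2-C3 bond order of 0.29 at the transition state and an N4-C9 bond order of 0.34. In the old framework of the two partners we read an N2-N8 bond order of 1.31, a C3-C9 bond order of 2.46 and an N4-N8 bond order of 1.28. How far have the forming bonds come? N2-C3 has covered 29% of the way to its product bond order, and N4-C9 has covered 32% of the way to its product bond order. On average the two forming bonds stand at 30% of their change in bond order. At the transition state, N4-C9 and N2-C3 are about equally far along. Along the path the bonds change in one stage. The blind forecast that the transition state would be central does not hold: the transition state is early.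

Now we come to the energies, and we fix the convention on the board. What follows is electronic energy at ωB97M-V/def2-TZVP on geometries from B3LYP-D3(BJ)/def2-SVP in the gas phase wherever nothing else is named, with each barrier counted from the complex of the two partners. On the orbital side, partner A brings the HOMO of partner A at -7.2 eV at B3LYP-D3(BJ)/def2-SVP and the LUMO of partner A at -2.8 eV at B3LYP-D3(BJ)/def2-SVP. Partner B brings the HOMO of partner B at -7.3 eV at B3LYP-D3(BJ)/def2-SVP and the LUMO of partner B at 1.3 eV at B3LYP-D3(BJ)/def2-SVP. Pairing them across the board, the gap from the HOMO of partner A to the LUMO of partner B at B3LYP-D3(BJ)/def2-SVP, 8.5 eV, is larger than the gap from the HOMO of partner B to the LUMO of partner A at B3LYP-D3(BJ)/def2-SVP, 4.5 eV. The cost of reaching the saddle geometry comes next: the electronic distortion energy of partner B at B3LYP-D3(BJ)/def2-SVP in the gas phase, 10.6 kcal/mol, is larger than that of partner A, 7.5 kcal/mol. The 7.5 kcal/mol of electronic energy to distort partner A, the 10.6 kcal/mol of electronic energy to distort partner B and the electronic interaction energy of -10.0 kcal/mol between them add up to the barrier of 8.1 kcal/mol in electronic energy above the separated molecules at B3LYP-D3(BJ)/def2-SVP in the gas phase. Across the whole step we write down a reaction energy in electronic energy between the minima at the two ends of the path at ωB97M-V/def2-TZVP//B3LYP-D3(BJ)/def2-SVP in the gas phase that comes to -60.5 kcal/mol. One height remains for the board, and the calculation arrives at a barrier in electronic energy above the complex of the two partners at ωB97M-V/def2-TZVP//B3LYP-D3(BJ)/def2-SVP in the gas phase that comes to 20.0 kcal/mol. The blind forecast of 21.0 kcal/mol for the barrier in electronic energy above the complex of the two partners at ωB97M-V/def2-TZVP//B3LYP-D3(BJ)/def2-SVP in the gas phase lies 1.0 kcal/mol over the calculated value and counts as a hit.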